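`O=[N+]([O-])c1cccc([C:9]2=[CH:7][CH:1]=[CH:4][CH2:3][S:2]2)c1`

Bond to break: S2-C3. Bonds to make between atoms not yet joined: none. The step as drawn is `O=[N+]([O-])c1cccc([C:9]2=[CH:7][CH:1]=[CH:4][CH2:3][S:2]2)c1>>O=[N+]([O-])c1cccc([C:9](/[CH:7]=[CH:1]\[CH:4]=[CH2:3])=[S:2])c1`.

Start with the left side, the way you would read a substrate when planning a route. The ring holds six atoms: S2, C3, C4, C1, C7 and C9. C3 is the one saturated ring carbon, a methylene group bonded to S2 and C4. C9 carries the aryl ring with the nitro group, and it is bonded to S2 and C7. The ring has two double bonds as drawn, C7-C9 and C4-C1.

Now the right side. The ring is gone and the same atoms form an open chain. S2 is a thiocarbonyl sulfur on C9, and C3 is a terminal methylene group. Three bonds of the chain have to change from single to double: S2-C9 rises to a double bond, C3-C4 rises to a double bond, and C1-C7 rises to a double bond. Two go the other way: C4-C1 drops to a single bond, and C7-C9 drops to a single bond. The aryl ring and its nitro group are drawn alike on both sides.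

The step drawn here, read from left to right, is a six-electron ring opening of a 2H-thiopyran, in which the bond from sulfur to the saturated ring carbon breaks, to an open-chain thiocarbonyl compound with a cis middle double bond.

Anyone planning to use this step wants two things from the calculation: the height and place of the barrier, and the state of the one breaking bond along the way. Two conventions come in here.

Bond orders are Wiberg bond orders in the IAO basis. Unless something else is named, barriers are counted from the minimum at the reactant end of the path and given in electronic energy, in the gas phase, at B3LYP-D3(BJ)/def2-SVP.

Take S2-C3 as the bond to watch: the point at 26% of the stretch of the path in which the bonds change has an electronic energy at B3LYP-D3(BJ)/def2-SVP in the gas phase of 16.9 kcal/mol above the minimum at the reactant end of the path, with 2.18 Å for S2-C3 (bond order 0.82).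

At what place on the path is S2-C3 half gone? S2-C3 is half changed at 52% of the stretch of the path in which the bonds change.

Where does the transition state lie? The transition state lies at 70% of that stretch.

How high does it stand? The calculation gives a barrier of 26.6 kcal/mol in electronic energy above the minimum at the reactant end of the path at B3LYP-D3(BJ)/def2-SVP in the gas phase. Beside it stands a barrier of 33.7 kcal/mol in electronic energy above the minimum at the reactant end of the path at ωB97M-V/def2-TZVP//B3LYP-D3(BJ)/def2-SVP in the gas phase.

How far has the breaking bond come at the transition state, and does that count as early or late? Early or late is judged here by the bond order: the breaking bond has come 75% of its way at the transition state (early under 40%, late over 60%), which makes it late; the place on the way, in per cent of the stretch, is a second measure. The path has a single stage.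

Turning back to S2-C3, the point at 99% of the stretch of the path in which the bonds change has an electronic energy at B3LYP-D3(BJ)/def2-SVP in the gas phase of 25.0 kcal/mol above the minimum at the reactant end of the path, with 2.87 Å for S2-C3 (bond order 0.12).

The point at 99% of that stretch is not the path's end: its energy stands 3.6 kcal/mol above the minimum at the product end of the path. The step has a reaction energy of 21.4 kcal/mol in electronic energy between the minima at the two ends of the path at B3LYP-D3(BJ)/def2-SVP in the gas phase.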